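Question: how does the addition `C/[N+:9]([CH2-:8])=[CH:7]\C#N.CC(=O)N[CH:5]=[CH2:3]>>CC(=O)N[C@@H:5]1[CH2:8][N:9](C)[C@@H:7](C#N)[CH2:3]1` run, what does its transition state look like, and how high is its barrier?

Start with the drawn structures. Partner A is `[CH2-:8]/[N+:9](C)=[CH:7]/C#N`, which bears C7, C8 and N9, and partner B is `[CH2:3]=[CH:5]NC(C)=O`, which bears C3 and C5. In partner A, N9 carries a methyl group and a formal positive charge and stands between two carbon ends. C8 is a bare methylene carbon with the formal negative charge, and C7 carries the cyano group. In partner B, C3 is the terminal methylene carbon of the double bond and C5 carries the nitrogen of the acetamido group. The bond C7-C3 forms and the bond C8-C5 forms, so a five-membered ring with one nitrogen closes. The double bonds C3-C5 and C7-N9 drop to single bonds. The transition state considered is the exo one.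

What would one expect from these groups alone? The forecaster reasoned that the cyano group would draw density from C7 and make it the electrophilic end of partner A, probably a mistake, since in this cyano-stabilised ylide the electrophilic end is more likely C8. It reasoned that C8 would keep the greater part of the negative charge, probably also a mistake, since that charge should lie more on C7 and its cyano group. The forecaster thought that the nitrogen lone pair of partner B would push density to C3, and that C5 would be the poorer partner. The pairing of C3 with C7 was therefore expected to run ahead, with C7-C3 the shorter contact and C8-C5 expected to stay longer at the transition state. For the barrier, the forecaster argued that a reactive dipole and a well-suited alkene should meet without great cost.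

Now the optimised saddle point. Its geometry shows that C7-C3 at the transition state, 2.38 Å, is longer than C8-C5, 2.31 Å. On the cyano-bearing side, the blind forecast of 2.20 Å for C7-C3 at the transition state came out 0.18 Å too short. The forecast of 2.50 Å for C8-C5 came out 0.19 Å too long.

How far has each bond come? As a convention, bond orders are Wiberg bond orders in the IAO basis and charges are IAO charges, at B3LYP-D3(BJ)/def2-SVP. By this count C7-C3 has made 31% of its change in bond order at the transition state, and C8-C5 has made 32% of its change in bond order. As to which bond is further, the blind forecast that C7-C3 would be further along than C8-C5 at the transition state does not hold: C8-C5 and C7-C3 are about equally far along at the transition state. Regarding the course of the path, along the path the bonds change in one stage, and the saddle point is early.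

What does it cost to reach this point? For the energies, the level is ωB97M-V/def2-TZVP//B3LYP-D3(BJ)/def2-SVP in the gas phase and the energies are given in electronic energy, unless something else is named; a barrier is counted from the separated molecules. Bending the partners into shape is one part of the answer: the electronic distortion energy of partner B at B3LYP-D3(BJ)/def2-SVP in the gas phase, 7.2 kcal/mol, is smaller than that of partner A, 9.8 kcal/mol. Against this stands an electronic interaction energy of -16.7 kcal/mol between the two distorted partners at the transition state at B3LYP-D3(BJ)/def2-SVP in the gas phase. The calculation finds a barrier in electronic energy above the separated molecules at ωB97M-V/def2-TZVP//B3LYP-D3(BJ)/def2-SVP in the gas phase that comes to 2.7 kcal/mol. The step ends with a reaction energy of -60.4 kcal/mol in electronic energy between the separate, relaxed molecules of the two sides at ωB97M-V/def2-TZVP//B3LYP-D3(BJ)/def2-SVP in the gas phase. For the height of the climb, the blind forecast of 12.0 kcal/mol for the barrier in electronic energy above the separated molecules at ωB97M-V/def2-TZVP//B3LYP-D3(BJ)/def2-SVP in the gas phase came out 9.3 kcal/mol too high.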